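How high is the saddle point of `[CH2:5]=[O+:6][O-:9].CCCC1([OH:8])CCCC1>>CCCC1([O:8][CH2:5][O:6][OH:9])CCCC1`? The step drawn here, read from left to right, is an addition of the O-H bond of a single water or alcohol molecule across a carbonyl oxide, computed in the gas phase. Partner A is `[CH2:5]=[O+:6][O-:9]`, which bears C5, O6 and O9, and partner B is `CCCC1([OH:8])CCCC1`, which bears H8 and O8.

I start with the drawing. C5 carries two hydrogens and a double bond to O6. O6 bears the formal positive charge. O9, its other neighbour, bears the formal negative charge. So partner A is a chain of three heavy atoms, with C5 at one end and O9 at the other. Partner B contains a five-membered carbon ring. One ring carbon carries a propyl group and a hydroxyl group. That hydroxyl group is O8 and H8.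

Now the bookkeeping. C5-O8 forms. O9-H8 forms. O8-H8 breaks. C5-O6 drops to a single bond. So two bonds form and one breaks, all in the same step. The product has a chain on the ring carbon: O8, C5, O6, O9, H8.

What do these bonds look like at the saddle point? Which partner gives electrons? What does the bending cost? I take them in that order.

I fix one reference. Partner B enters with O8-H8 measuring 0.98 Å at the reactant end of the path. The optimised structure at the saddle point has C5-O8 at 2.04 Å and O9-H8 at 1.61 Å and O8-H8 at 1.03 Å at the transition state. It also has a single imaginary frequency of 253i cm-1. Which bonds stretch in that mode? C5-O8 makes up 54% of the stretching of the three forming and breaking bonds in the imaginary mode, and O9-H8 makes up 42% of the stretching of the three forming and breaking bonds in the imaginary mode.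

I need a measure for the bonds now. Charges are IAO charges and bond orders are Wiberg bond orders in the IAO basis, at B3LYP-D3(BJ)/def2-SVP. Which bond has come furthest? C5-O8 has covered 31% of the way to its product bond order at the transition state. O9-H8 has covered 13% of the way to its product bond order, and O8-H8 has covered 13% of the way to its product bond order. Along the path O9-H8 and O8-H8 change together. Along the path the bonds change in one stage. And the old double bond? The saddle point has a C5-O6 bond order of 1.47 at the transition state. On average the three forming and breaking bonds stand at 19% of their change in bond order, and the transition state is early.

What remains is energy. Unless something else is named, barriers are counted from the separated molecules and given in electronic energy, in the gas phase, at ωB97M-V/def2-TZVP//B3LYP-D3(BJ)/def2-SVP.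

Which partner gives electrons? I look at the frontier orbitals. The gap from the HOMO of partner A to the LUMO of partner B at B3LYP-D3(BJ)/def2-SVP, 7.7 eV, is larger than the gap from the HOMO of partner B to the LUMO of partner A at B3LYP-D3(BJ)/def2-SVP, 4.5 eV. Then the charge itself: partner B has given up 0.10 e of charge at the transition state, and partner A has taken up 0.10 e of charge at the transition state.

What does it cost to bend each partner into shape? The electronic distortion energy of partner A at B3LYP-D3(BJ)/def2-SVP in the gas phase, 11.8 kcal/mol, is larger than that of partner B, 4.8 kcal/mol. Against that stands an electronic interaction energy of -25.2 kcal/mol between the two distorted partners at the transition state at B3LYP-D3(BJ)/def2-SVP in the gas phase.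

Now the height I asked for. The step comes out with a -6.7 kcal/mol barrier in electronic energy above the separated molecules at ωB97M-V/def2-TZVP//B3LYP-D3(BJ)/def2-SVP in the gas phase. The same saddle point has a 4.1 kcal/mol barrier in electronic energy above the complex of the two partners at ωB97M-V/def2-TZVP//B3LYP-D3(BJ)/def2-SVP in the gas phase. The separated molecules first bind to a complex that lies 10.8 kcal/mol below them; the saddle point lies above that complex and below the separated molecules: hence the minus sign.

Where does the step end? It ends with a -53.2 kcal/mol reaction energy in electronic energy between the separate, relaxed molecules of the two sides at ωB97M-V/def2-TZVP//B3LYP-D3(BJ)/def2-SVP in the gas phase.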